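For the step `c12N[C@@H](c3ccc([C@@H](c4nnnn4C(C)(C)C)[N:5](CCC[CH2:8][Br:6])CCCC)cc3)NC(c1cccc2)=O>>c1cccc2c1N[C@H](NC2=O)c1ccc(cc1)[C@H]([N+:5]1([CH2:8]CCC1)CCCC)c1nnnn1C(C)(C)C.[Br-:6]`, how large is the barrier, and how long are N5-C8 and C8-Br6 at the saddle?

On seeing the structures, the forecaster reasoned that a neutral molecule would turn here into a tight ion pair. As drawn, the step is a displacement of bromide by an amine of the same chain, which closes a ring. Read off the drawing, N5-C8 forms, C8-Br6 breaks, and bromide leaves as an anion. The ring of the product has five members, and its nitrogen bears a formal positive charge.

The forecaster expected the developing charges to cost energy. It reasoned that the tether should help, since only a few rotors would have to be frozen. The forecaster judged N5 a poorer nucleophile than a simple amine, and it thought that the aryl ring and the electron-withdrawing tetrazole on the neighbouring carbon would weaken the lone pair and hinder the approach. That should raise the barrier somewhat. Against this, the forecaster thought that the polarizable framework and the tetrazole dipole could help the departing bromide. From these two sides the forecaster inferred a single value for the barrier. For the geometry, the forecaster reasoned that C8-Br6 would have to stretch before the ion pair could gain from Coulomb attraction. It expected hindrance and ring constraints to keep N5-C8 from getting short.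

Both energies and geometries were produced by the neural network potential OrbMol v2. Barriers count from the starting minimum, in gas-phase electronic energy, unless noted. The calculation arrives at a barrier of 25.4 kcal/mol: the blind forecast of 24.0 kcal/mol for the barrier proved 1.4 kcal/mol too low. The overall step carries a reaction energy of -8.6 kcal/mol, between the path's two minima, with the products together as an ion pair. A single starting conformer lies behind the barrier.

Next come the two bonds. Bond orders are of Wiberg's kind, from GFN2-xTB. The saddle point shows N5-C8 with a bond order of 0.36 in the transition state and C8-Br6 with a bond order of 0.53. The product has N5-C8 of length 1.52 Å at the product end of the path. The computed saddle point shows N5-C8 at 1.99 Å at the transition state, and the forecast of 2.10 Å for N5-C8 ended up 0.11 Å too long. The reactant has C8-Br6 at 1.95 Å at the path's reactant end. The saddle point then shows C8-Br6 measuring 2.50 Å at the transition state; the guess of 2.50 Å for C8-Br6 proved right to the printed digit. The potential imitates ωB97M-V with def2-TZVPD.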